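`C[C:2](=[CH2:8])[CH2:9][S@:4](C)=[N:6]S(=O)(=O)C1OCCO1`

C8-N6 to make, C9-S4 to break: those are the two drawn changes in `C[C:2](=[CH2:8])[CH2:9][S@:4](C)=[N:6]S(=O)(=O)C1OCCO1>>C[C:2]([CH2:8][N:6](S(=O)(=O)C1OCCO1)[S:4]C)=[CH2:9]`. As drawn, from left to right, this step is a [2,3] rearrangement of an allyl sulfilimine to an N-allyl sulfenamide.

The reactant comes apart like this. C2 is an alkene carbon: it bears a methyl group, a double bond to the terminal methylene C8, and a single bond to the methylene C9. C9 links this allyl unit to S4. S4 is drawn as a stereocentre and carries C9, a methyl group of its own, and a double bond to N6. N6 has one further substituent, a sulfonyl group. The sulfur of that group bears two oxo oxygens and a five-membered dioxolane ring, attached through the carbon between the ring's two oxygens. Read along the reacting atoms, the reactant is an open chain running C8, C2, C9, S4, N6, with C8 and N6 at its two ends.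

C8-N6 forms and joins those ends. C9-S4 breaks. C2-C9 rises to a double bond, and C8-C2 drops to a single bond. In the product, `[CH2:9]=[C:2](C)[CH2:8][N:6]([S:4]C)S(=O)(=O)C1OCCO1`, N6 has three single bonds: to C8, to S4 and to the sulfonyl sulfur. S4 now bears only N6 and its methyl group, and it is no longer drawn as a stereocentre. C9 is now the terminal methylene of the alkene, and C8 is the methylene on nitrogen.

The geometries come from B3LYP-D3(BJ)/def2-SVP; the barriers, electronic energies in the gas phase, count from the reactant at its lowest located minimum. +12.2 kcal/mol: by so much this step's barrier moves from B3LYP-D3(BJ)/def2-SVP, 9.0 kcal/mol, to ωB97M-V/def2-TZVP, 21.2 kcal/mol. Computed alike, 70 steps of its class show a median move of +10.6 kcal/mol; eight of ten are found in the span from +9.0 kcal/mol to +12.0 kcal/mol: this step lies over the upper end of that span. The barrier at B3LYP-D3(BJ)/def2-SVP with the class's median added came within 1.6 kcal/mol of the barrier at ωB97M-V/def2-TZVP in eight of ten or more of these steps: allow for as much on a next step of the class. Before anything is added, this step's two barriers stand 12.2 kcal/mol apart; with the median added the sum reads 19.6 kcal/mol and misses by 1.6 kcal/mol: within the allowance; the allowance is the longer of the span's two sides from the median, so a step beyond the end nearer the median can still lie within the allowance. This step does not belong to the 70 steps counted.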